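The question is how high the barrier of this step stands, and what that number becomes in each kind of energy: `Clc1ccccc1-[c:9]1[n:2][n:5][cH:6][n:7][n:10]1.[CH:4]#[CH:8]>>Clc1ccccc1[C@@:9]12[N:2]=[N:5][C@@H:6]([N:7]=[N:10]1)[CH:8]=[CH:4]2`. C9 carries a phenyl ring with an ortho chlorine, C6 carries a hydrogen, and each of these carbons lies between two nitrogens of a six-membered ring. The partner is acetylene, with one hydrogen on each of C4 and C8. Two bonds must form, C9-C4 and C6-C8, and C4-C8 drops to a double bond. In the ring, C9-N2, C9-N10, N5-C6 and N7-C6 drop to single bonds, while N2-N5 and N10-N7 gain double-bond character. C9 and C6 become the bridgeheads of a bicyclic product.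

As drawn, from left to right, this step is a Diels-Alder reaction of an azine with an alkyne.

The forecaster reasoned that the four ring nitrogens would pull density away from C6 and C9. It thought the empty orbital of the ring should lie low and accept electrons from the filled orbital of the alkyne. The forecaster judged the net effect of the aryl group on C9 to be small. For the energy of reaction, the forecaster reasoned that two new carbon-carbon sigma bonds would be gained. It expected the bicyclic cage with its two azo bridges to pay back part of that gain, and it concluded that the step should still run downhill.

Unless something else is named, an energy here is an electronic energy at ωB97M-V/def2-TZVP on geometries from B3LYP-D3(BJ)/def2-SVP in the gas phase and a barrier is counted from the separated molecules. The calculation gives a barrier that comes to 15.6 kcal/mol in electronic energy above the separated molecules at ωB97M-V/def2-TZVP//B3LYP-D3(BJ)/def2-SVP in the gas phase. The blind forecast of 22.0 kcal/mol for the barrier in electronic energy above the separated molecules at ωB97M-V/def2-TZVP//B3LYP-D3(BJ)/def2-SVP in the gas phase lies 6.4 kcal/mol over the calculated value.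

Zero-point energy comes in next and brings a barrier that comes to 16.8 kcal/mol in electronic energy with zero-point energy above the separated molecules at ωB97M-V/def2-TZVP//B3LYP-D3(BJ)/def2-SVP in the gas phase. Enthalpy then shows a barrier that comes to 15.7 kcal/mol in enthalpy above the separated molecules at ωB97M-V/def2-TZVP//B3LYP-D3(BJ)/def2-SVP in the gas phase. Free energy brings a barrier that comes to 28.0 kcal/mol in free energy (harmonic, 1 atm) above the separated molecules at ωB97M-V/def2-TZVP//B3LYP-D3(BJ)/def2-SVP in the gas phase. The treatment of low modes yields a barrier that comes to 27.8 kcal/mol in free energy (low modes after Grimme, 1 atm) above the separated molecules at ωB97M-V/def2-TZVP//B3LYP-D3(BJ)/def2-SVP in the gas phase.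

The standard state of a free energy for dissolved species is the reference concentration on the molar scale, which takes the place of the reference pressure of a gas. On the molar scale, the harmonic treatment yields a barrier that comes to 26.1 kcal/mol in free energy (harmonic, 1 M) above the separated molecules at ωB97M-V/def2-TZVP//B3LYP-D3(BJ)/def2-SVP in the gas phase. The low-mode treatment on that scale shows a barrier that comes to 25.9 kcal/mol in free energy (low modes after Grimme, 1 M) above the separated molecules at ωB97M-V/def2-TZVP//B3LYP-D3(BJ)/def2-SVP in the gas phase.

The step ends with a reaction energy that comes to -38.3 kcal/mol in electronic energy between the minima at the two ends of the path at ωB97M-V/def2-TZVP//B3LYP-D3(BJ)/def2-SVP in the gas phase. The geometry method gives a reaction energy that comes to -36.4 kcal/mol in electronic energy between the minima at the two ends of the path at B3LYP-D3(BJ)/def2-SVP in the gas phase. The last count shows a reaction energy that comes to -42.0 kcal/mol in electronic energy between the separate, relaxed molecules of the two sides at ωB97M-V/def2-TZVP//B3LYP-D3(BJ)/def2-SVP in the gas phase. The blind forecast of -18.0 kcal/mol for the reaction energy in electronic energy between the separate, relaxed molecules of the two sides at ωB97M-V/def2-TZVP//B3LYP-D3(BJ)/def2-SVP in the gas phase lies 24.0 kcal/mol over the calculated value.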